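`[CH:9]#[N+:8][CH2-:6].FC(F)(F)C[C:4]#[CH:1]>>FC(F)(F)C[C:4]1=[CH:1][CH2:6][N:8]=[CH:9]1`

`c1ccc([C:9]#[N+:8][CH2-:6])cc1.FC(F)(F)C[C:4]#[CH:1]>>FC(F)(F)C[C:4]1=[CH:1][CH2:6][N:8]=[C:9]1c1ccccc1`

As drawn, from left to right, either reaction is a 1,3-dipolar cycloaddition of a nitrile ylide to an alkyne.

Common to the hydrogen member and the phenyl member is the alkyne `[CH:1]#[C:4]CC(F)(F)F`. Its terminal carbon C1 carries one hydrogen, and its internal carbon C4 carries a methylene group that bears a trifluoromethyl group. The ylide skeleton is common as well: C9 is triply bonded to N8, and N8 is singly bonded to the methylene end C6. As drawn, N8 has a positive formal charge and C6 a negative one.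

In both members two bonds form, C9-C4 and C6-C1, and no bond breaks as drawn. C4-C1, a triple bond in the alkyne, stands as a double bond in the product. The triple bond between carbon and nitrogen in the ylide likewise stands as a double bond between the same two atoms.

Each product is drawn with a five-membered ring holding one nitrogen. Going round it, C4 is joined to C1, C1 to C6, C6 to N8, N8 to C9, and C9 back to C4.

The one group that differs stands on C9: a hydrogen in the hydrogen member, a phenyl ring in the phenyl member. C9 is one end of the new bond C9-C4, so the varied group sits directly on a reacting atom.

The products are `FC(F)(F)C[C:4]1=[CH:1][CH2:6][N:8]=[CH:9]1` for the hydrogen member and `FC(F)(F)C[C:4]1=[CH:1][CH2:6][N:8]=[C:9]1c1ccccc1` for the phenyl member. In each, C6 is a ring methylene between C1 and N8, and the trifluoroethyl side chain stands on C4.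

The level B3LYP-D3(BJ)/def2-SVP and the gas phase apply to every barrier here; each structure is optimised at B3LYP-D3(BJ)/def2-SVP, and the harmonic frequencies are computed on it at the same level; for either member a barrier is the height above the separated molecules; gaps of 1.0 kcal/mol or less are left uncalled; 298.15 K and 1 atm, ideal gas, are the conditions of the free energies; two freely moving molecules have become one body at the saddle point, which trades translation and rotation for vibration, and the free energy counts this trade where the electronic energy does not.

The hydrogen member's barrier stands at 5.5 kcal/mol and the phenyl member's at 4.2 kcal/mol in electronic energy; the phenyl member's is the lower by 1.3 kcal/mol.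

In free energy one finds a barrier of 17.8 kcal/mol for the hydrogen member and of 16.6 kcal/mol for the phenyl member; between the two lies a gap of 1.2 kcal/mol, the phenyl member being the lower.

Between electronic energy and free energy the two barriers move by +12.3 kcal/mol (the hydrogen member) and +12.4 kcal/mol (the phenyl member); the gap, the phenyl member's barrier less the hydrogen member's, goes from -1.3 kcal/mol to -1.2 kcal/mol: a move of 0.1 kcal/mol.

Across 164 counted pairs of 191 reactions in this class, the sizes of the moves have these medians: 12.4 kcal/mol for a barrier, 0.5 kcal/mol for a gap; for eight of ten gaps the move is 1.1 kcal/mol or less; of the 113 pairs whose gap is called in electronic energy, the order in free energy is the same in 100, the reverse in 1 and too close to call in 12; the count takes in this pair too.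

For a further pair of this class, the gap in free energy is estimated as the gap in electronic energy, plus or minus 1.1 kcal/mol in eight cases of ten; a single barrier is another matter: its median move, 12.4 kcal/mol, is at least twice the gap's, 0.5 kcal/mol; the 1.1 kcal/mol comes from the spread of the gaps' moves and says nothing of the error of the harmonic treatment.

This pair's own move of the gap, 0.1 kcal/mol, lies within the 1.1 kcal/mol that covers eight cases of ten; the order of the two holds, with the phenyl member the lower in electronic energy as in free energy.

How often such an estimate holds was counted on some computed cases of the class; for further cases it may hold less often.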